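The reactant `C[N:8]1[CH2:2][C@:5](C)(c2cccnc2)[C:6]1=O` contains a four-membered ring. N8 is bonded to C2 and C6, and it carries a methyl group. C2 is a methylene carbon with two hydrogens. C5 is bonded to C2 and C6, and it carries a methyl group and a pyridine ring, which leaves it with no hydrogen. C6 carries the carbonyl oxygen and stands between C5 and N8.

What happens to this ring? The step is drawn as `C[N:8]1[CH2:2][C@:5](C)(c2cccnc2)[C:6]1=O>>C[N:8]=[C:6]=O.C[C:5](c1cccnc1)=[CH2:2]`. Two ring bonds break, C5-C6 and C2-N8. The fragments leave as `C[N:8]=[C:6]=O` and `[CH2:2]=[C:5](C)c1cccnc1`. In the drawing, C5-C2 rises to a double bond, and N8-C6 rises to a double bond as well. The step drawn here, read from left to right, is a [2+2] cycloreversion of a beta-lactam to an alkene and an isocyanate.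

Where do the energies of this step come from? The saddle point and the minima on both sides were optimised at B3LYP-D3(BJ)/def2-SVP, and every other level here is a single point on those geometries. Two questions are open: how high is the saddle point at each level, and how far does the number differ from one level to the next?

What does the geometry's own level say? Unless something else is named, barriers are counted from the reactant at its lowest located minimum and given in electronic energy, in the gas phase, at B3LYP-D3(BJ)/def2-SVP. For the passage from the ring to the two fragments, the calculation gives a 58.2 kcal/mol barrier above the reactant at its lowest located minimum, in electronic energy at B3LYP-D3(BJ)/def2-SVP in the gas phase. From one end of the step to the other, the optimised structures yield a reaction energy that comes to 17.0 kcal/mol between the separate, relaxed molecules of the two sides, in electronic energy at B3LYP-D3(BJ)/def2-SVP in the gas phase.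

What happens when the basis set is exchanged and the functional stays? The single points on the ring and the saddle point give a 55.9 kcal/mol barrier above the reactant at its lowest located minimum, in electronic energy at B3LYP-D3(BJ)/6-31G(d)//B3LYP-D3(BJ)/def2-SVP in the gas phase. For the whole step, the energies of the ring and the fragments give a reaction energy that comes to 17.2 kcal/mol between the separate, relaxed molecules of the two sides, in electronic energy at B3LYP-D3(BJ)/6-31G(d)//B3LYP-D3(BJ)/def2-SVP in the gas phase. From B3LYP-D3(BJ)/def2-SVP to B3LYP-D3(BJ)/6-31G(d)//B3LYP-D3(BJ)/def2-SVP the barrier, counted from the reactant at its lowest located minimum, falls by 2.3 kcal/mol; both barriers are in electronic energy in the gas phase.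

And with another functional and another basis set at once? For the ring and the saddle point, the calculation yields a 60.6 kcal/mol barrier above the reactant at its lowest located minimum, in electronic energy at M06-2X/6-311+G(d,p)//B3LYP-D3(BJ)/def2-SVP in the gas phase. The two fragments and the ring come to a reaction energy that comes to 16.3 kcal/mol between the separate, relaxed molecules of the two sides, in electronic energy at M06-2X/6-311+G(d,p)//B3LYP-D3(BJ)/def2-SVP in the gas phase. From B3LYP-D3(BJ)/def2-SVP to M06-2X/6-311+G(d,p)//B3LYP-D3(BJ)/def2-SVP the barrier, counted from the reactant at its lowest located minimum, rises by 2.4 kcal/mol; both barriers are in electronic energy in the gas phase.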